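The step under discussion is `C[SiH:7](C)[O:6]/[C:9](C(F)(F)F)=[CH:5]\[C:3](CC#N)=[O:8]>>C[SiH:7](C)[O:8]/[C:3](CC#N)=[CH:5]\[C:9](C(F)(F)F)=[O:6]`. On the left, the dimethylsilyl group, whose silicon Si7 carries one hydrogen and two methyl groups, sits on O6. O6 is attached to C9, and C9 also bears the trifluoromethyl group. C9 is double-bonded to C5, which carries one hydrogen, and C5 is joined to C3. C3 holds the carbonyl oxygen O8 and a cyanomethyl group. On the right, the silicon sits on O8, the trifluoromethyl group stands on the carbonyl carbon C9, and the cyanomethyl group stands on C3, which is double-bonded to C5.

The step drawn here, read from left to right, is a 1,5-shift of a silyl group between the two oxygens of a silyl enol ether of a 1,3-dicarbonyl compound.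

Reading the two drawings against each other, O8-Si7 forms and O6-Si7 breaks. C3-C5 rises to a double bond and C9-O6 rises to a double bond, while O8-C3 drops to a single bond and C5-C9 drops to a single bond. The saddle point and the minima on both sides were optimised at B3LYP-D3(BJ)/def2-SVP in gas phase, and every other level in this discussion is a single point on those geometries. How high is the barrier at the level of the geometries, what does each of the other levels give for it, and how far does each stand from that first value? What reaction energy goes with each level?

Unless something else is named, an energy here is an electronic energy at B3LYP-D3(BJ)/def2-SVP in the gas phase, and a barrier is counted from the reactant at its lowest located minimum. The passage of the silicon from O6 to O8 costs a 12.1 kcal/mol barrier in electronic energy above the reactant at its lowest located minimum at B3LYP-D3(BJ)/def2-SVP in the gas phase. The first single point yields a 12.6 kcal/mol barrier in electronic energy above the reactant at its lowest located minimum at B3LYP-D3(BJ)/def2-TZVP//B3LYP-D3(BJ)/def2-SVP in the gas phase. The second brings a 13.3 kcal/mol barrier in electronic energy above the reactant at its lowest located minimum at M06-2X/6-31G(d)//B3LYP-D3(BJ)/def2-SVP in the gas phase. The third arrives at a 13.7 kcal/mol barrier in electronic energy above the reactant at its lowest located minimum at M06-2X/def2-TZVP//B3LYP-D3(BJ)/def2-SVP in the gas phase. The fourth gives an 11.9 kcal/mol barrier in electronic energy above the reactant at its lowest located minimum at ωB97X-D/def2-SVP//B3LYP-D3(BJ)/def2-SVP in the gas phase.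

Now the two sides of the step, one with the silicon on O6 and one with the silicon on O8. Read from left to right, the step has a reaction energy in electronic energy between the separate, relaxed molecules of the two sides at B3LYP-D3(BJ)/def2-SVP in the gas phase that comes to 2.8 kcal/mol. The first single point yields a reaction energy in electronic energy between the separate, relaxed molecules of the two sides at B3LYP-D3(BJ)/def2-TZVP//B3LYP-D3(BJ)/def2-SVP in the gas phase that comes to 1.8 kcal/mol. The second brings a reaction energy in electronic energy between the separate, relaxed molecules of the two sides at M06-2X/6-31G(d)//B3LYP-D3(BJ)/def2-SVP in the gas phase that comes to 3.5 kcal/mol. The third arrives at a reaction energy in electronic energy between the separate, relaxed molecules of the two sides at M06-2X/def2-TZVP//B3LYP-D3(BJ)/def2-SVP in the gas phase that comes to 2.2 kcal/mol. The fourth gives a reaction energy in electronic energy between the separate, relaxed molecules of the two sides at ωB97X-D/def2-SVP//B3LYP-D3(BJ)/def2-SVP in the gas phase that comes to 2.0 kcal/mol.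

There remains the distance of each barrier from the value at the level of the geometries, taken in the same sequence. For the first single point, set against B3LYP-D3(BJ)/def2-SVP, B3LYP-D3(BJ)/def2-TZVP//B3LYP-D3(BJ)/def2-SVP moves the barrier, counted from the reactant at its lowest located minimum, by 0.5 kcal/mol, which counts as about the same, both in electronic energy in the gas phase. For the second, set against B3LYP-D3(BJ)/def2-SVP, M06-2X/6-31G(d)//B3LYP-D3(BJ)/def2-SVP raises the barrier, counted from the reactant at its lowest located minimum, by 1.2 kcal/mol, both in electronic energy in the gas phase. For the third, set against B3LYP-D3(BJ)/def2-SVP, M06-2X/def2-TZVP//B3LYP-D3(BJ)/def2-SVP raises the barrier, counted from the reactant at its lowest located minimum, by 1.6 kcal/mol, both in electronic energy in the gas phase. For the fourth, set against B3LYP-D3(BJ)/def2-SVP, ωB97X-D/def2-SVP//B3LYP-D3(BJ)/def2-SVP moves the barrier, counted from the reactant at its lowest located minimum, by 0.2 kcal/mol, which counts as about the same, both in electronic energy in the gas phase.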